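`CO[C:3]([O:2][CH2:7][C:1](c1ccccc1Cl)=[CH2:9])=[S:6]`

S6-C9 has to be made and O2-C7 has to be broken in `CO[C:3]([O:2][CH2:7][C:1](c1ccccc1Cl)=[CH2:9])=[S:6]>>CO[C:3](=[O:2])[S:6][CH2:9][C:1](c1ccccc1Cl)=[CH2:7]`. As drawn, from left to right, this step is a [3,3] rearrangement of an O-allylic thiono compound to the S-allylic thiolo compound, drawn as one step.

Left side: `[CH2:9]=[C:1]([CH2:7][O:2][C:3](=[S:6])OC)c1ccccc1Cl`. C3 is a thiocarbonyl carbon, double-bonded to S6 and single-bonded to O2 and to the oxygen of a methoxy group. O2 links C3 to C7, a methylene carbon. C7 is bonded to C1, an alkene carbon that carries no hydrogen, and C1 is double-bonded to C9, a terminal methylene. C7 and C9 each have two hydrogens. The third substituent on C1 is a benzene ring, attached through one ring carbon, with chlorine on the ring carbon right next to that attachment point, ortho to C1. Reading along the connections gives a chain of six atoms, S6, C3, O2, C7, C1, C9, and its two ends are the atoms of the new bond.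

Right side: `[CH2:7]=[C:1]([CH2:9][S:6][C:3](=[O:2])OC)c1ccccc1Cl`. C3 is a carbonyl carbon here: C3-O2 rises to a double bond and S6-C3 drops to a single bond. S6 now links C3 to C9. In the allyl part, C7-C1 rises to a double bond and C1-C9 drops to a single bond. C7 is the terminal methylene on this side, and C9 is the methylene carbon between S6 and C1.

A reaction energy is the difference between the reactant and the product, each at its lowest located minimum; the comparison is of electronic energies in the gas phase; both levels are run on one set of geometries, from B3LYP-D3(BJ)/def2-SVP. The reaction energy of this step is -18.2 kcal/mol at B3LYP-D3(BJ)/def2-SVP, -20.7 kcal/mol at B3LYP-D3(BJ)/def2-TZVP: a shift of -2.5 kcal/mol. Within the class, over 367 counted steps, the shift has a median of -2.3 kcal/mol, eight of ten from -2.7 kcal/mol to -1.8 kcal/mol; this step, one of those counted, lies inside that span. For a further step of this class, take 2.3 kcal/mol off the value at B3LYP-D3(BJ)/def2-SVP, and the result estimates that step's reaction energy at B3LYP-D3(BJ)/def2-TZVP, with a margin of 0.5 kcal/mol (how far that span reaches from its median); such a margin covers the move from one level to the other and says nothing of the error left at the second. For this step the rule yields -18.2 kcal/mol less 2.3 kcal/mol, that is -20.5 kcal/mol, against -20.7 kcal/mol at B3LYP-D3(BJ)/def2-TZVP, a gap of 0.2 kcal/mol, inside the margin; without the median shift the two values lie 2.5 kcal/mol apart.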